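The bonds that change in `N#C[C@@H:2]1[C:7](=O)[CH:6]=[C:9]1C1OCCO1>>N#C/[CH:2]=[C:9](/C1OCCO1)[CH:6]=[C:7]=O` are C7-C2, C7-C6, C9-C2 and C6-C9. One bond is lost outright: C7-C2 breaks, and no bond forms between atoms that were unbonded in the reactant. The other three bonds change order: C7-C6 rises to a double bond, C9-C2 rises to a double bond, and C6-C9 drops to a single bond. The reactant as drawn holds a four-membered ring of carbon atoms, with C2 bonded to C7 and to C9, and C6 bonded to C7 and to C9. C7 carries the oxygen of a carbonyl group, and the ring's one carbon-carbon double bond lies between C6 and C9, which makes the ring a cyclobutenone. C6 bears a hydrogen. C9 bears a dioxolane ring, attached through the carbon between its two oxygens. C2 bears a hydrogen and the cyano group, and it is the one stereocentre of the reactant. In the product, the carbocycle is gone, and an open chain runs from the cyano group through C2, C9, C6 and C7 to the oxygen. C7 keeps its oxygen and has double bonds to that oxygen and to C6, which makes it the central carbon of a ketene. C9 is an alkene carbon, doubly bonded to C2 and singly bonded to C6, and it still bears the dioxolane ring. C2 is an alkene carbon that keeps its hydrogen and the cyano group, and it is no stereocentre in the product. The dioxolane ring and the cyano group pass through the step untouched. No atom is gained or lost, so reactant and product are isomers, and the product is a vinylketene. The question that remains is how much energy this ring opening costs. Each number in a solvent rests on single points at the gas-phase geometries, in electronic energy at B3LYP-D3(BJ)/def2-SVP, and is set against the gas phase; the barrier is counted from the minimum at the reactant end of the path; up to 0.5 kcal/mol counts as about the same. In the calculation, this ring opening has a barrier of 21.1 kcal/mol in the gas phase. For acetonitrile, the conductor-like model raises the barrier by 0.2 kcal/mol; SMD raises it by 0.7 kcal/mol: the first counts as about the same as in the gas phase. For toluene, the conductor-like model raises the barrier by 0.2 kcal/mol; SMD raises it by 0.6 kcal/mol: the first counts as about the same as in the gas phase. In the conductor-like model the barrier comes out about the same in acetonitrile and in toluene: 0.0 kcal/mol apart. By charge is meant the IAO charge. The labelled atoms are C2, C6, C7 and C9, the carbons of the ring as drawn in the reactant, and at them C7-C2 breaks, C7-C6 rises to a double bond, C9-C2 rises to a double bond and C6-C9 drops to a single bond. At the transition state the labelled atoms bear 0.23 e more charge, signs aside, than at the reactant end of the path. Take 100 steps computed alike whose labelled atoms bear over 0.10 e more charge, signs aside, at the transition state: acetonitrile in the conductor-like model lowers the barrier in 64 of them, leaves it about the same in 20 and raises it in 16; this step is among the 20 with about the same barrier; in SMD acetonitrile raises this step's barrier.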